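The step as drawn is `C[SiH2:7][CH2:2]/[CH:6]=[CH:3]/Br>>C[SiH2:7][C@H:3](Br)[CH:6]=[CH2:2]`. In the reactant, a methylsilyl group sits on the methylene carbon C2, with silicon as Si7. Next to C2 stands C6, which is double-bonded to C3, and C3 carries the bromine. In the product, silicon and bromine both sit on C3, and C2 has become a terminal methylene carbon. Si7-C3 forms and Si7-C2 breaks. C2-C6 rises to a double bond and C6-C3 drops to a single bond. As drawn, from left to right, this step is a 1,3-silyl shift of an allylsilane.

The saddle point and the minima on both sides were optimised at B3LYP-D3(BJ)/def2-SVP in gas phase. Every other level here is a single point on those same structures. How high is the barrier of this shift at each level? What energy separates the two ends of the step? And how far does each number stand from that of the geometry's own level?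

Unless something else is named, an energy here is an electronic energy at B3LYP-D3(BJ)/def2-SVP in the gas phase, and a barrier is counted from the reactant at its lowest located minimum. For the passage of silicon from C2 to C3, the calculation finds a 52.6 kcal/mol barrier in electronic energy above the reactant at its lowest located minimum at B3LYP-D3(BJ)/def2-SVP in the gas phase. The first single point gives a 50.3 kcal/mol barrier in electronic energy above the reactant at its lowest located minimum at PBE0-D3(BJ)/def2-SVP//B3LYP-D3(BJ)/def2-SVP in the gas phase. The second brings a 54.0 kcal/mol barrier in electronic energy above the reactant at its lowest located minimum at ωB97X-D/def2-SVP//B3LYP-D3(BJ)/def2-SVP in the gas phase. A third gives a 52.0 kcal/mol barrier in electronic energy above the reactant at its lowest located minimum at ωB97X-D/def2-TZVP//B3LYP-D3(BJ)/def2-SVP in the gas phase. The fourth yields a 50.6 kcal/mol barrier in electronic energy above the reactant at its lowest located minimum at ωB97M-V/def2-TZVP//B3LYP-D3(BJ)/def2-SVP in the gas phase. The fifth comes to a 51.3 kcal/mol barrier in electronic energy above the reactant at its lowest located minimum at M06-2X/6-31G(d)//B3LYP-D3(BJ)/def2-SVP in the gas phase.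

Now the two ends of the step. On the optimised minima, the calculation arrives at a reaction energy of 0.3 kcal/mol in electronic energy between the reactant and the product, each at its lowest located minimum at B3LYP-D3(BJ)/def2-SVP in the gas phase. The single points on the same minima begin with a reaction energy of 1.4 kcal/mol in electronic energy between the reactant and the product, each at its lowest located minimum at PBE0-D3(BJ)/def2-SVP//B3LYP-D3(BJ)/def2-SVP in the gas phase. Next comes a reaction energy of 1.8 kcal/mol in electronic energy between the reactant and the product, each at its lowest located minimum at ωB97X-D/def2-SVP//B3LYP-D3(BJ)/def2-SVP in the gas phase. The third entry is a reaction energy of 1.5 kcal/mol in electronic energy between the reactant and the product, each at its lowest located minimum at ωB97X-D/def2-TZVP//B3LYP-D3(BJ)/def2-SVP in the gas phase. The fourth is a reaction energy of 0.5 kcal/mol in electronic energy between the reactant and the product, each at its lowest located minimum at ωB97M-V/def2-TZVP//B3LYP-D3(BJ)/def2-SVP in the gas phase. The fifth is a reaction energy of 0.8 kcal/mol in electronic energy between the reactant and the product, each at its lowest located minimum at M06-2X/6-31G(d)//B3LYP-D3(BJ)/def2-SVP in the gas phase.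

The shifts of the barrier against the geometry's own level run in the same sequence. To begin with, in electronic energy in the gas phase, the change from B3LYP-D3(BJ)/def2-SVP to PBE0-D3(BJ)/def2-SVP//B3LYP-D3(BJ)/def2-SVP lowers the barrier, counted from the reactant at its lowest located minimum, by 2.3 kcal/mol. Next, in electronic energy in the gas phase, the change from B3LYP-D3(BJ)/def2-SVP to ωB97X-D/def2-SVP//B3LYP-D3(BJ)/def2-SVP raises the barrier, counted from the reactant at its lowest located minimum, by 1.4 kcal/mol. Then, in electronic energy in the gas phase, the change from B3LYP-D3(BJ)/def2-SVP to ωB97X-D/def2-TZVP//B3LYP-D3(BJ)/def2-SVP moves the barrier, counted from the reactant at its lowest located minimum, by 0.6 kcal/mol, which counts as about the same. In the fourth case, in electronic energy in the gas phase, the change from B3LYP-D3(BJ)/def2-SVP to ωB97M-V/def2-TZVP//B3LYP-D3(BJ)/def2-SVP lowers the barrier, counted from the reactant at its lowest located minimum, by 2.0 kcal/mol. Finally, in electronic energy in the gas phase, the change from B3LYP-D3(BJ)/def2-SVP to M06-2X/6-31G(d)//B3LYP-D3(BJ)/def2-SVP lowers the barrier, counted from the reactant at its lowest located minimum, by 1.3 kcal/mol.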